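A: A paper gives one barrier for the addition of this nitrone to acrylamide; how far does that figure depend on the conditions it is quoted for?

B: Start with the ring in which the bonds change: at the transition state the reacting atoms form a ring of five atoms, and the reaction as drawn is `CC[N+:9](=[CH2:6])[O-:7].NC(=O)[CH:3]=[CH2:1]>>CC[N:9]1[CH2:6][C@@H:3](C(N)=O)[CH2:1][O:7]1`. Take the partners one at a time. The nitrone `[CH2:6]=[N+:9]([O-:7])CC` contributes three of those atoms: C6, a methylene carbon double-bonded to N9; N9 itself, which carries the ethyl group and a formal positive charge; and O7, which is singly bonded to N9 and carries a formal negative charge. Acrylamide `[CH2:1]=[CH:3]C(N)=O` contributes the other two: C3, which bears the amide group and one hydrogen, and C1, the methylene end of the double bond. The amide group and the ethyl group stand outside the ring of reacting atoms.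

Now follow the ends of the two partners. C6 meets C3, and the new bond C6-C3 forms. O7 meets C1, and the new bond O7-C1 forms. C6-N9 drops to a single bond, and C3-C1 drops to a single bond. The formal charges on N9 and O7 are gone from the product `CC[N:9]1[CH2:6][C@@H:3](C(N)=O)[CH2:1][O:7]1`, a neutral molecule. Its five-membered ring runs from N9 to C6, C3, C1 and O7, and back to N9. N9 is now a neutral ring nitrogen bonded to O7, C6 and the ethyl group. The amide group stays on C3, which is a stereocentre between C6 and C1 as drawn. The transition state of this step is endo, with the amide carbonyl group s-cis to the reacting C3-C1 double bond.

What does it cost to reach it? No structure was relaxed in a solvent: each number there rests on single points at the gas-phase geometries and is set against the gas phase; energies are electronic, at B3LYP-D3(BJ)/def2-SVP, the barrier counted from the complex of the two partners; 0.5 kcal/mol or less counts as about the same. The calculation gives a barrier of 10.0 kcal/mol in the gas phase. For acetonitrile, the conductor-like model raises the barrier by 1.8 kcal/mol; SMD raises it by 1.4 kcal/mol. For toluene, the conductor-like model raises the barrier by 1.0 kcal/mol; SMD raises it by 0.7 kcal/mol. Of the two solvents in the conductor-like model, acetonitrile gives the higher barrier, by 0.8 kcal/mol. By charge is meant the IAO charge. The labelled atoms are C1 and C3 of acrylamide and C6, N9 and O7 of the nitrone; at them C6-C3 and O7-C1 form, while C6-N9 and C3-C1 each drop to a single bond. The labelled atoms bear 0.32 e less charge, whatever its sign, at the transition state than at the reactant end of the path. Of every 100 steps computed alike whose labelled atoms bear over 0.10 e less charge, signs aside, at the transition state, acetonitrile in the conductor-like model lowers the barrier in 31, leaves it about the same in 36 and raises it in 33: this step is one of the 33 with the higher barrier; in SMD acetonitrile raises this step's barrier.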